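`C/[CH:8]=[CH:9]/[CH:6]=[CH:1]/CO.FC(F)(F)[CH:4]=[O:7]`

Two bonds have to be made here: C8-C4 forms and C1-O7 forms. Nothing is broken outright. C8-C9 drops to a single bond, C6-C1 drops to a single bond, and C4-O7 drops to a single bond, while C9-C6 rises to a double bond. The carbon chain with the two double bonds is `C/[CH:8]=[CH:9]/[CH:6]=[CH:1]/CO`, carrying a methyl group on C8 and a hydroxymethyl group on C1. Its partner is the aldehyde `FC(F)(F)[CH:4]=[O:7]`, with the trifluoromethyl group on C4. The product `C[C@@H:8]1[CH:9]=[CH:6][C@H:1](CO)[O:7][C@H:4]1C(F)(F)F` is a six-membered ring holding one oxygen, and the trifluoromethyl group ends up next to the methyl-bearing carbon.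

At the saddle point the reacting atoms form a ring of six atoms, and the approach is exo. All structures, the saddle point and the minima on both sides, were optimised at B3LYP-D3(BJ)/def2-SVP in the gas phase; every other level is a single point on those structures.

As somebody who wants to use such a number, I ask plain things. How high is the barrier at the level of the geometries? What do the other levels give for the same saddle point? By how much does each differ from the starting level?

A word on conventions comes before any energy: what follows is electronic energy at B3LYP-D3(BJ)/def2-SVP in the gas phase wherever nothing else is named, with each barrier counted from the separated molecules. For the step as optimised, the calculation finds a barrier in electronic energy above the separated molecules at B3LYP-D3(BJ)/def2-SVP in the gas phase that comes to 7.3 kcal/mol.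

Now the single points, one name at a time. The next entry is a barrier in electronic energy above the separated molecules at M06-2X/6-31G(d)//B3LYP-D3(BJ)/def2-SVP in the gas phase that comes to 10.2 kcal/mol. With the other basis set on that name comes a barrier in electronic energy above the separated molecules at M06-2X/6-311+G(d,p)//B3LYP-D3(BJ)/def2-SVP in the gas phase that comes to 12.9 kcal/mol. Then there is a barrier in electronic energy above the separated molecules at PBE0-D3(BJ)/def2-TZVP//B3LYP-D3(BJ)/def2-SVP in the gas phase that comes to 11.4 kcal/mol. The remaining level yields a barrier in electronic energy above the separated molecules at ωB97X-D/def2-TZVP//B3LYP-D3(BJ)/def2-SVP in the gas phase that comes to 17.4 kcal/mol.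

What is the energy of the reaction itself? At the level of the geometries the computed result is a -35.9 kcal/mol reaction energy in electronic energy between the separate, relaxed molecules of the two sides at B3LYP-D3(BJ)/def2-SVP in the gas phase. The single points start with a -43.2 kcal/mol reaction energy in electronic energy between the separate, relaxed molecules of the two sides at M06-2X/6-31G(d)//B3LYP-D3(BJ)/def2-SVP in the gas phase. Beside it stands a -38.5 kcal/mol reaction energy in electronic energy between the separate, relaxed molecules of the two sides at M06-2X/6-311+G(d,p)//B3LYP-D3(BJ)/def2-SVP in the gas phase. Next is a -36.2 kcal/mol reaction energy in electronic energy between the separate, relaxed molecules of the two sides at PBE0-D3(BJ)/def2-TZVP//B3LYP-D3(BJ)/def2-SVP in the gas phase. The list closes with a -33.1 kcal/mol reaction energy in electronic energy between the separate, relaxed molecules of the two sides at ωB97X-D/def2-TZVP//B3LYP-D3(BJ)/def2-SVP in the gas phase.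

That leaves the differences in the barrier, in the same order. Set against B3LYP-D3(BJ)/def2-SVP, M06-2X/6-31G(d)//B3LYP-D3(BJ)/def2-SVP raises the barrier, counted from the separated molecules, by 2.9 kcal/mol, both in electronic energy in the gas phase. Set against B3LYP-D3(BJ)/def2-SVP, M06-2X/6-311+G(d,p)//B3LYP-D3(BJ)/def2-SVP raises the barrier, counted from the separated molecules, by 5.6 kcal/mol, both in electronic energy in the gas phase. Set against B3LYP-D3(BJ)/def2-SVP, PBE0-D3(BJ)/def2-TZVP//B3LYP-D3(BJ)/def2-SVP raises the barrier, counted from the separated molecules, by 4.1 kcal/mol, both in electronic energy in the gas phase. Set against B3LYP-D3(BJ)/def2-SVP, ωB97X-D/def2-TZVP//B3LYP-D3(BJ)/def2-SVP raises the barrier, counted from the separated molecules, by 10.2 kcal/mol, both in electronic energy in the gas phase.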